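Bonds to make in `N#CC[N:7]=[N+:6]=[N-:3].CCO[C:2]#[CH:5]>>CCO[c:2]1[n:7](CC#N)[n:6][n:3][cH:5]1`: N7-C2 and N3-C5. Bonds to rework: N7-N6, N6-N3 and C2-C5, each of which stays in place as a link between the same two atoms. As drawn, from left to right, this step is a 1,3-dipolar cycloaddition of an azide to an alkyne.

Azide partner: three nitrogens in a row, N7, N6 and N3, drawn with double bonds at N7-N6 and N6-N3, a formal plus on N6 and a formal minus on N3. N7 is the substituted end: it bears a methylene group, and that methylene carries a cyano group. N3 is the bare end.

Alkyne partner: C2 and C5 share the triple bond. C2 bears an ethoxy group through its oxygen and C5 bears one hydrogen, so this is a terminal alkyne with an oxygen directly on one of its two alkyne carbons.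

The pairing as drawn joins the substituted N7 to the oxygen-bearing C2, and the bare N3 to the hydrogen-bearing C5. At the saddle point the reacting atoms form a ring of five atoms: N7, N6, N3, C5 and C2.

New in the product is a triazole ring, closed by N7-C2 and N3-C5, and the formal charges of the azide are gone. In that ring N7 bears the cyanomethyl group, its neighbour C2 the ethoxy group, and C5 its hydrogen, while N6 and N3 bear nothing beyond their ring neighbours. The cyano group and the ethyl part of the ethoxy group stay untouched throughout.

Geometries from B3LYP-D3(BJ)/def2-SVP; on them electronic energies in the gas phase, barriers from the separated molecules. This step's barrier reads 16.8 kcal/mol at B3LYP/def2-SVP and 11.5 kcal/mol at B3LYP-D3(BJ)/def2-SVP, a move by -5.3 kcal/mol. In its class, 131 steps computed alike, the same change comes to -6.6 kcal/mol in the median and to between -8.0 kcal/mol and -5.2 kcal/mol in eight of ten: this step lies inside that span. A next step of this class computed alike: its barrier at B3LYP/def2-SVP plus the class's median, give or take 1.4 kcal/mol, is what to expect at B3LYP-D3(BJ)/def2-SVP: it held in eight of ten or more of these steps. For this step too the sum came within the allowance: 10.2 kcal/mol, 1.3 kcal/mol from its barrier at B3LYP-D3(BJ)/def2-SVP; without the median added the miss is 5.3 kcal/mol; this step is one of the 131 steps counted.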